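The step is drawn as `C[C:1](/[CH:3]=[C:5](/Oc1ccccc1)[CH:4]=[CH2:6])=[C:7]=O>>C[C:1]1=[CH:3][C:5](Oc2ccccc2)=[CH:4][CH2:6][C:7]1=O`. On the left, C1 carries a methyl group and is joined to the ketene carbon C7, which holds the oxygen. C1 is also joined to C3, a carbon with one hydrogen. C3 is doubly bonded to C5, and C5 carries the phenoxy group. C5 is joined to C4, again a carbon with one hydrogen, and C4 is doubly bonded to C6, a methylene end with no substituent. The two atoms that must meet are therefore C7 and C6, at the two ends of a chain of six carbon atoms. As drawn, from left to right, this step is a six-electron ring closure of a dienylketene to a cyclohexa-2,4-dienone.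

On the right, C7-C6 forms and closes a ring of six carbon atoms. C7-C1 drops to a single bond, and C7 keeps its oxygen as a ketone carbonyl. C1-C3 rises to a double bond, C3-C5 drops to a single bond, C5-C4 rises to a double bond, and C4-C6 drops to a single bond. The methyl group stays on C1 and the phenoxy group on C5.

The saddle point of this step and the minima on both sides were optimised at B3LYP-D3(BJ)/def2-SVP in the gas phase, and every other level here is a single point on those geometries. How high is the barrier at that level? How far does the number differ at the others? How much energy lies between the two minima at each? Energies are given in electronic energy at B3LYP-D3(BJ)/def2-SVP in the gas phase, unless something else is named, and a barrier is counted from the minimum at the reactant end of the path.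

Three other levels stand beside the geometry's own. The shifts come ahead of the barriers. Going from B3LYP-D3(BJ)/def2-SVP to B3LYP/6-31G(d)//B3LYP-D3(BJ)/def2-SVP, in electronic energy in the gas phase, moves the barrier, counted from the minimum at the reactant end of the path, by 0.2 kcal/mol, which counts as about the same. Next in the row, going from B3LYP-D3(BJ)/def2-SVP to B3LYP-D3(BJ)/def2-TZVP//B3LYP-D3(BJ)/def2-SVP, in electronic energy in the gas phase, raises the barrier, counted from the minimum at the reactant end of the path, by 1.1 kcal/mol. With the other functional, going from B3LYP-D3(BJ)/def2-SVP to M06-2X/def2-TZVP//B3LYP-D3(BJ)/def2-SVP, in electronic energy in the gas phase, raises the barrier, counted from the minimum at the reactant end of the path, by 4.0 kcal/mol.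

What, then, are the barriers themselves, level by level? The barrier in electronic energy above the minimum at the reactant end of the path in the gas phase, always with the saddle point and the minima on both sides as optimised at B3LYP-D3(BJ)/def2-SVP, comes to 7.7 kcal/mol at B3LYP-D3(BJ)/def2-SVP, 7.9 kcal/mol at B3LYP/6-31G(d), 8.8 kcal/mol at B3LYP-D3(BJ)/def2-TZVP and 11.7 kcal/mol at M06-2X/def2-TZVP.

Now the other end of the path, the closed ring against the open ketene. The two minima are separated by a -34.0 kcal/mol reaction energy in electronic energy between the minima at the two ends of the path at B3LYP-D3(BJ)/def2-SVP in the gas phase. Beside it stands a -34.4 kcal/mol reaction energy in electronic energy between the minima at the two ends of the path at B3LYP/6-31G(d)//B3LYP-D3(BJ)/def2-SVP in the gas phase. Then comes a -31.2 kcal/mol reaction energy in electronic energy between the minima at the two ends of the path at B3LYP-D3(BJ)/def2-TZVP//B3LYP-D3(BJ)/def2-SVP in the gas phase. The row closes with a -32.6 kcal/mol reaction energy in electronic energy between the minima at the two ends of the path at M06-2X/def2-TZVP//B3LYP-D3(BJ)/def2-SVP in the gas phase.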